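The hydrogen member: `C1CC1[C:7]([CH:6]=[C:8]=[O:2])=[O:3].[CH2:5]=[O:1]>>C1CC1[C:7]1=[CH:6][C:8](=[O:2])[O:1][CH2:5][O:3]1`.

The trifluoromethyl member: `C1CC1[C:7]([CH:6]=[C:8]=[O:2])=[O:3].FC(F)(F)[CH:5]=[O:1]>>FC(F)(F)[C@H:5]1[O:3][C:7](C2CC2)=[CH:6][C:8](=[O:2])[O:1]1`.

One class holds both reactions shown: taken from left to right as drawn, either one is a [4+2] cycloaddition of an alpha-oxoketene with a carbonyl compound to a 1,3-dioxin-4-one.

The single change between the two members stands on C5: the hydrogen member has a second hydrogen there, and the trifluoromethyl member has a trifluoromethyl group in its place. On the left-hand side of each stand two molecules: the same alpha-oxoketene, with a cyclopropyl ring on C7, and a carbonyl compound, which is formaldehyde in the hydrogen member and trifluoroacetaldehyde in the trifluoromethyl member. On the right-hand side of each stands one molecule with a new six-membered ring that holds two oxygen atoms. Its ring atoms in sequence are C7, C6, C8, O1, C5 and O3. Two bonds are new: O3-C5 forms and C8-O1 forms. No two atoms bonded on the left-hand side are parted on the right-hand side, but three double bonds are gone: C5-O1, O3-C7 and C6-C8 each drop to a single bond. C7-C6 rises to a double bond. The changed group is attached directly to C5 on both sides, so it stands on an atom whose bonds change: on the left-hand side C5 is the carbonyl carbon, and on the right-hand side it is the ring carbon between O1 and O3.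

One definition serves both members: right-hand side less left-hand side, taken between the separate, relaxed molecules of the two sides; only the level changes; the reaction energies stay electronic and in the gas phase; reactants and products keep the structures optimised at B3LYP-D3(BJ)/def2-SVP, at whichever level their energy is computed; lower means further towards the negative; at 1.0 kcal/mol or less apart, two reaction energies are too close to call.

The reaction energies at B3LYP-D3(BJ)/def2-SVP are -35.6 kcal/mol (the hydrogen member) and -35.6 kcal/mol (the trifluoromethyl member); the two are the same to the tenth: too close to call.

At ωB97M-V/def2-TZVP, -33.9 kcal/mol is computed as the reaction energy of the hydrogen member, -32.3 kcal/mol as that of the trifluoromethyl member; the two differ by 1.6 kcal/mol, with the hydrogen member the lower.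

The difference, the trifluoromethyl member's reaction energy less the hydrogen member's, is itself a reaction energy: that of a formal exchange, the trifluoromethyl member's reaction run forwards and the hydrogen member's run backwards.

The hydrogen member's reaction energy shifts by +1.7 kcal/mol between B3LYP-D3(BJ)/def2-SVP and ωB97M-V/def2-TZVP; the trifluoromethyl member's shifts by +3.3 kcal/mol; the difference reads 0.0 kcal/mol at B3LYP-D3(BJ)/def2-SVP and +1.6 kcal/mol at ωB97M-V/def2-TZVP and so changes by 1.6 kcal/mol.

For this class the count runs over 824 pairs, which draw on 468 reactions: by size, reaction energies shift by 1.3 kcal/mol in the median and differences change by 0.6 kcal/mol; eight in ten differences change by no more than 1.4 kcal/mol; for the 551 pairs that can be ranked at B3LYP-D3(BJ)/def2-SVP, the ranking at ωB97M-V/def2-TZVP is the same in 472, reversed in 1 and too close to call in 78; this pair is one of the pairs counted for the class.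

In the case of one more pair from this class, take the difference as it stands at B3LYP-D3(BJ)/def2-SVP and use that value at ωB97M-V/def2-TZVP: eight pairs out of ten stay within 1.4 kcal/mol; of the 551 ranked pairs the ranking survives in 472; a difference changes by 0.6 kcal/mol in the median, a reaction energy on its own shifts by 1.3 kcal/mol: at least twice as much; the 1.4 kcal/mol reflects how the differences scatter, not how accurate either level is.

This pair's own difference changes by 1.6 kcal/mol between the two settings, outside the rule's 1.4 kcal/mol; no ranking can be given at B3LYP-D3(BJ)/def2-SVP; at ωB97M-V/def2-TZVP the hydrogen member is the lower.

How often such an estimate holds was counted on some computed cases of the class; for further cases it may hold less often.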